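Which bonds have to be made and broken in the step `CC(=O)OC[C@:9]1(C(F)(F)F)[CH2:6][C:5](=O)[O:3]1>>CC(=O)OC[C:9](C(F)(F)F)=[O:3].O=[C:5]=[CH2:6]`, and what is each molecule on its two sides?

The step drawn here, read from left to right, is a [2+2] cycloreversion of a beta-lactone to a ketene and a carbonyl compound.

C6-C9 and O3-C5 are the two bonds that break, and no bond forms between atoms that are unbonded in the reactant. The reactant `CC(=O)OC[C@]1(C(F)(F)F)CC(=O)O1` is one molecule with a four-membered ring made of three carbons and one oxygen. In the labelled drawing `CC(=O)OC[C@:9]1(C(F)(F)F)[CH2:6][C:5](=O)[O:3]1`, C5 is the lactone's carbonyl carbon, with its carbonyl oxygen outside the ring, C6 is a methylene carbon and O3 is the ring oxygen. C9 is a stereocentre, drawn with a defined configuration, and it bears the trifluoromethyl group and the acetoxymethyl group.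

Two molecules stand on the product side, and neither of them has a ring. One is the ketone `CC(=O)OC[C:9](=[O:3])C(F)(F)F`, in which C9-O3 rises to a double bond. O3 is now the ketone oxygen, and C9, as a carbonyl carbon, is no longer a stereocentre. The other is the ketene `[CH2:6]=[C:5]=O`, in which C6-C5 rises to a double bond. C5 is the central carbon of the ketene and C6 is its methylene end.

A reaction energy here is the product side's energy less the reactant side's, taken between the separate, relaxed molecules of the two sides; geometries, harmonic frequencies and energies are all computed at B3LYP-D3(BJ)/def2-SVP in the gas phase; the class is one in which one molecule becomes two; 298.15 K, every species an ideal gas at 1 atm. A correction of -17.9 kcal/mol leads from this step's reaction energy of 36.4 kcal/mol in electronic energy to 18.5 kcal/mol in free energy. The entropy term alone comes to -14.2 kcal/mol: two molecules move and turn freely where one did, and what was vibration is now free motion; zero-point energy and thermal enthalpy make up the other -3.7 kcal/mol of the correction. Taking every class together, over 8,144 computed steps in which one molecule becomes two, none larger than 24 non-hydrogen atoms, around a median of -15.1 kcal/mol, four in five of the corrections lie from -17.1 kcal/mol to -13.3 kcal/mol; for a similar step of a class not counted here: take 15.1 kcal/mol off its electronic reaction energy; margin 2.0 kcal/mol. The margin is too narrow for some kinds of splitting, though, which take off about 18 kcal/mol. Counting this class alone, 167 steps give a median correction of -17.5 kcal/mol, four in five between -18.4 kcal/mol and -16.9 kcal/mol; this step lies inside that range. The finer rule puts the reaction energy in free energy of a further step of the class at its electronic reaction energy less 17.5 kcal/mol, margin 0.9 kcal/mol (how far that range reaches from its median); a margin here is on the correction alone, not on the reaction energy's own accuracy. Here the rule by the count of molecules yields 21.3 kcal/mol and the calculation 18.5 kcal/mol: a gap of 2.8 kcal/mol, outside that rule's margin of 2.0 kcal/mol. With the class known, 36.4 kcal/mol less 17.5 kcal/mol comes to 18.9 kcal/mol, which leaves 0.4 kcal/mol to the computed 18.5 kcal/mol, inside the class's margin of 0.9 kcal/mol; the nearer estimate is the class's.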